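What could the forecaster see? It had the drawn reaction, `CC[N:1](/[CH:3]=[N:7]/C(F)F)[C:9](C)=O>>CC/[N:1]=[CH:3]/[N:7](C(F)F)[C:9](C)=O`, along with the bonds that change, the level and the medium. What could it not see? Every number of the calculation was hidden from it.

As drawn, from left to right, this step is a 1,3-shift of an acyl group between the two nitrogens of an amidine.

On the left, C9, the carbonyl carbon of the acetyl group, is bonded to N1. N1 also carries the ethyl group and is joined to C3. C3 is joined by a double bond to N7, which carries the difluoromethyl group. On the right, the acetyl group sits on N7. So C9-N7 forms and C9-N1 breaks, while N1-C3 rises to a double bond and C3-N7 drops to a single bond. A sceptic wants three things that the drawing leaves open: how high the climb is, how long the two bonds are at the saddle point, and which end of the path the saddle point stands closer to.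

The forecaster pictured C9 bound to both nitrogens at once in a cyclic arrangement. It reasoned that a transfer of this kind would be costly. A good internal nucleophile and a good carbonyl acceptor should keep the barrier from being extreme. The forecaster thought that the difluoromethyl group would make N7 a weaker nucleophile than N1. That effect should push the barrier up and should move the transition state toward the product side. The forecaster expected C9-N7 to be shorter than C9-N1 at the saddle point. The forecaster concluded that the transition state would be late. It guessed one figure for the barrier and one distance for each of the two bonds.

Each of these now has to be tested. Is there a saddle point between the two ends at all? The optimised structure has a single imaginary frequency of 333i cm-1.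

What happens to the bond that breaks? The path takes it from a C9-N1 distance of 1.42 Å at the reactant end of the path to a C9-N1 distance of 1.86 Å at the transition state. The forecast of 2.00 Å for C9-N1 proved 0.14 Å too long, which counts as a hit.

And the new bond? The calculation has a C9-N7 distance of 1.82 Å, on its way to a C9-N7 distance of 1.42 Å at the product end of the path. The blind forecast of 1.85 Å for C9-N7 at the transition state proved 0.03 Å too long, which counts as a hit. Set side by side, C9-N7 at the transition state, 1.82 Å, is shorter than C9-N1, 1.86 Å.

How does the motion across the saddle point divide between the two bonds? C9-N7 makes up 41% of the stretching of the two forming and breaking bonds in the imaginary mode, and C9-N1 makes up 59% of the stretching of the two forming and breaking bonds in the imaginary mode.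

The next question is the height of the climb, and an energy needs its terms stated: unless something else is named, an energy here is a free energy (low modes after Grimme, 1 M) at ωB97M-V/def2-TZVP on geometries from B3LYP-D3(BJ)/def2-SVP in the gas phase and a barrier is counted from the minimum at the reactant end of the path. Reaching this saddle point takes a barrier that comes to 37.8 kcal/mol in free energy (low modes after Grimme, 1 M) above the minimum at the reactant end of the path at ωB97M-V/def2-TZVP//B3LYP-D3(BJ)/def2-SVP in the gas phase. The blind forecast of 29.0 kcal/mol for the barrier in free energy (low modes after Grimme, 1 M) above the minimum at the reactant end of the path at ωB97M-V/def2-TZVP//B3LYP-D3(BJ)/def2-SVP in the gas phase proved 8.8 kcal/mol too low.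

And what of the step as a whole? It comes with a reaction energy of 3.3 kcal/mol in free energy (low modes after Grimme, 1 M) between the minima at the two ends of the path at ωB97M-V/def2-TZVP//B3LYP-D3(BJ)/def2-SVP in the gas phase.

What remains is the position of the saddle point on the path, and that needs a yardstick: the bond orders are of Wiberg's kind, in the IAO basis and the charges are IAO charges, at B3LYP-D3(BJ)/def2-SVP. The two bonds on the move show a bond order of 0.50 for C9-N7 at the transition state and a bond order of 0.46 for C9-N1. Across the bridge at C3 stand a bond order of 1.59 for N1-C3 and a bond order of 1.33 for C3-N7.

Do the atoms at the centre of the shift change their charges? The migrating carbon has 0.44 e on C9 at the reactant end of the path and 0.46 e on C9 at the transition state. The nitrogen that lets go has -0.16 e on N1 at the reactant end of the path and -0.24 e on N1 at the transition state. The nitrogen that receives the group has -0.37 e on N7 at the reactant end of the path and -0.32 e on N7 at the transition state.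

How far have the two bonds come? C9-N7 stands at 47% of its change in bond order, and C9-N1 stands at 57% of its change in bond order. On average the two forming and breaking bonds stand at 52% of their change in bond order. As to where the saddle point lies along the path, the blind forecast that the transition state would be late does not hold: the saddle point is central.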